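`C/[N:4]=[N+:5](\C)[N-:7]C(=O)C(F)(F)F.Br[C:1]#[CH:8]>>C[N:4]1[N:5](C)[N:7](C(=O)C(F)(F)F)[CH:8]=[C:1]1Br`

`C/[N:4]=[N+:5](\C)[N-:7]c1c(F)c(F)c(F)c(F)c1F.Br[C:1]#[CH:8]>>C[N:4]1[N:5](C)[N:7](c2c(F)c(F)c(F)c(F)c2F)[CH:8]=[C:1]1Br`

Read from left to right, both reactions drawn here are of one class: each is a 1,3-dipolar cycloaddition of an azimine to an alkyne.

Same in both: the alkyne and the three-nitrogen chain of the azimine. The alkyne carries bromine on C1 and hydrogen on C8. The chain runs N4, N5, N7. N4 bears a methyl group and is double-bonded to N5; N5 bears the second methyl group and the positive formal charge; N7 bears the negative formal charge. Each reaction, the trifluoroacetyl member and the pentafluorophenyl member alike, ties the two ends of that chain to the two alkyne carbons. Two bonds form: N4-C1 and N7-C8. No two atoms lose their connection as drawn: N4-N5 drops to a single bond, and C1-C8, triple in the alkyne, is a double bond in the product. The one thing changed is the group on N7. In the trifluoroacetyl member, N7 carries a carbonyl carbon, and that carbon carries a trifluoromethyl group. In the pentafluorophenyl member, N7 carries a benzene ring with fluorine on each of its five remaining carbons. Note for later: the changed group sits directly on N7, an atom that gains a bond. The products are five-membered rings of three nitrogens and two carbons, with no formal charges as drawn.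

A gap is called only where it is larger than 1.0 kcal/mol; a barrier means, for both members, the height above the separated molecules; no structure is optimised anew in the solvent model: the geometries are the gas-phase ones; electronic energy and the level B3LYP-D3(BJ)/def2-SVP hold for every barrier here.

The trifluoroacetyl member comes to a barrier of 5.9 kcal/mol in the gas phase, the pentafluorophenyl member to one of 9.0 kcal/mol: the trifluoroacetyl member has the lower one, by 3.1 kcal/mol.

In a conductor-like polarizable continuum model of toluene the calculation gives 8.9 kcal/mol for the trifluoroacetyl member and 11.1 kcal/mol for the pentafluorophenyl member; the gap is 2.2 kcal/mol, and the lower barrier is the trifluoroacetyl member's.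

Between the gas phase and the conductor-like model of toluene the two barriers move by +3.0 kcal/mol (the trifluoroacetyl member) and +2.1 kcal/mol (the pentafluorophenyl member); the pentafluorophenyl member's barrier less the trifluoroacetyl member's makes a gap of +3.1 kcal/mol before the change and of +2.2 kcal/mol after, a move of 0.9 kcal/mol.

For the 532 pairs counted in this class, which 359 reactions make up, by size, the median move is 2.0 kcal/mol for a barrier and 0.6 kcal/mol for a gap, and eight gaps of ten move by 1.2 kcal/mol or less; of the 355 pairs whose gap is called in the gas phase, the order is kept in the conductor-like model of toluene by 325, turned round by 2 and too close to call for 28; this pair is among those counted.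

For a further pair of this class, the gap in the gas phase carries over to the conductor-like model of toluene as it is, within 1.2 kcal/mol in eight cases of ten; a barrier by itself moves by 2.0 kcal/mol in the median, at least twice as far as a gap (0.6 kcal/mol); what is counted is how the change of medium carries through a pair, not the error of the continuum model.

This pair's gap moves by 0.9 kcal/mol, within the 1.2 kcal/mol that eight of ten keep; the pair's order holds: the trifluoroacetyl member has the lower barrier in the gas phase and in the conductor-like model of toluene.

How often such an estimate holds was counted on some computed cases of the class; for further cases it may hold less often.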